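Every atom and every bond stays the same on both sides of this step, and only the shape of one ring changes. The molecule is this one: `[O:4]1[CH2:6][CH2:1][N:3]([CH2:5][CH2:2]1)S(Nc1cc(-c2cc3c(nc2)[nH]cc3C(C)=O)cnc1N)(=O)=O`. The moving part is the saturated ring C5-C2-O4-C6-C1-N3, with oxygen O4 across from nitrogen N3. Nitrogen N3 carries a sulfonyl group, whose sulfur leads through a second nitrogen to a pyridine ring with an amino group on the neighbouring carbon. That pyridine is joined in turn to a fused pyrrole and pyridine pair with an acetyl group on its pyrrole ring. The motion is a morpholine ring leaving its chair. The sulfonyl group on N3 and the aromatic rings beyond it remain attached throughout. Behind the coordinates and energies stands OrbMol v2, which is a neural network potential. What does it cost to leave the chair, and where does the step end?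

The forecaster began from the saturated carbon ring of the same size and took its cost of leaving the chair and its twist-boat energy as the baseline. Oxygen O4 carried no hydrogens and its shorter bonds removed some eclipsing at that end of the ring, but those bonds also stiffened the torsions, and the forecaster let the two effects cancel. The sulfonyl group, pulling electrons from N3 and flattening it, was judged to soften the torsions around that atom and to trim the barrier slightly, because a half-chair-like transition region welcomes a flattened atom. That group was also taken to sit pseudo-equatorial and to stay fairly clear of C1 and C5 in the twist-boat, at some loss of staggering for its oxygens. The distant heteroaromatic system was treated as a spectator, with the sulfonamide hydrogen and the neighbouring amino group adding only minor conformational noise. The forecast therefore put the barrier a little under that of the carbon ring and the twist-boat about level with its counterpart there.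

The calculation answers in turn. A chair lies at the start and a twist-boat at the end. Two readings follow the ring along the path. The total pucker of the ring reads 0.59 Å at the saddle, against 0.57 Å in the chair and 0.73 Å in the twist-boat. The angle sum at N3 reads 359° at the saddle, against about 350° in the chair and about 360° in the twist-boat. Energies are gas-phase electronic energy, measured from the starting minimum, unless said otherwise. The search along the path arrives at a saddle point 8.8 kcal/mol above the start in electronic energy. The barrier is that of a single initial conformer. The guess for the barrier in electronic energy, 9.6 kcal/mol, lay 0.8 kcal/mol too high. Thermal terms give a barrier of 8.9 kcal/mol in free energy at 298 K, low modes after Grimme. The end lies 5.3 kcal/mol above the start in electronic energy. The guess for end minus start in electronic energy, 5.6 kcal/mol, was 0.3 kcal/mol too high. In free energy at 298 K the end lies at 4.8 kcal/mol against the start. The potential stands in for ωB97M-V with def2-TZVPD. The twist-boat sits behind a return barrier of 3.5 kcal/mol in electronic energy. This is the first leg of a ring inversion; the way on to the other chair was not computed.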